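`C[CH:6]1O[CH:3]1[CH3:4].O=C[CH:9]=[O:7]`

The ring of six atoms in which the bonds change at the saddle point runs C3, C4, H4, O7, C9, C6, and the reaction is `C[CH:6]1O[CH:3]1[CH3:4].O=C[CH:9]=[O:7]>>C[CH:6](O[CH:3]=[CH2:4])[CH:9](C=O)[OH:7]`.

The steps classed with this one are steps that start from two molecules, taken from a public data set and computed anew; they share one pattern of bonds with it: a carbon-carbon bond forms, a hydrogen-oxygen bond forms, a carbon-carbon bond breaks, a carbon-hydrogen bond breaks, a carbon-carbon single bond becomes a double bond and a carbon-oxygen double bond becomes a single bond. The class takes in which changing bonds share an atom and leaves out all else in a structure; in size the members go up to 10 non-hydrogen atoms.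

The first molecule, `C[CH:6]1O[CH:3]1[CH3:4]`, is an epoxide: a three-membered ring of two carbons and one oxygen, with a methyl group on each ring carbon. C3 and C6 are those ring carbons, C4 is the methyl carbon on C3, and H4 is one of the three hydrogens on C4. The second molecule, `O=C[CH:9]=[O:7]`, is glyoxal, two aldehyde groups joined through their carbons. C9 is one of those carbons, with O7 as its carbonyl oxygen, and it bears one hydrogen and the other aldehyde group.

On the epoxide side, C3-C6 breaks and the ring opens across its carbon-carbon bond, and C4-H4 breaks. C3-C4 rises to a double bond. On the glyoxal side, C9-O7 drops to a single bond. Between the two molecules, C6-C9 forms and O7-H4 forms. The product, `[CH2:4]=[CH:3]O[CH:6](C)[CH:9]([OH:7])C=O`, is an open-chain vinyl ether: the oxygen of the old ring links the vinyl carbon C3 to C6, C6 bears the methyl group and C9, and C9 bears a hydroxyl group at O7 along with its aldehyde group.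

The two barriers told here count from the separated molecules; in this class two molecules meet at the saddle point; all at B3LYP-D3(BJ)/def2-SVP, geometries and harmonic frequencies too, as ideal gases at 298.15 K and 1 atm each. To the electronic barrier are added the changes in zero-point energy and thermal enthalpy and the entropy term, which is minus the temperature times the change in entropy. This step's barrier goes from 45.7 kcal/mol in electronic energy to 56.1 kcal/mol in free energy: by +10.4 kcal/mol. By itself the entropy term is +12.9 kcal/mol: two molecules that moved freely are one unit at the saddle point, and that motion is now vibration. Counted over 48 of the class's steps, the correction has a median of +10.3 kcal/mol; the middle four fifths reach from +8.5 kcal/mol to +12.5 kcal/mol; the step told here lies inside that range. To estimate a further step of this class, add 10.3 kcal/mol to its electronic barrier and expect to be within 2.2 kcal/mol, as for at least four in five counted steps. The rule's answer for this step is 56.0 kcal/mol, the calculated barrier 56.1 kcal/mol; they part by 0.1 kcal/mol: inside the margin. B3LYP-D3(BJ)/def2-SVP puts this step's electronic barrier too low: on the same geometries ωB97M-V/def2-TZVP gives 54.6 kcal/mol.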